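`C=[C:6](C[C:1](C)=[C:7](N)N)[OH:8]`

In the reactant, C7 carries two amino groups and is doubly bonded to C1, C1 carries a methyl group, and C6 carries a terminal methylene group by a second carbon-carbon double bond as well as the hydroxyl group whose oxygen is O8: `C=[C:6](C[C:1](C)=[C:7](N)N)[OH:8]>>C=[C:6]1C[C:1]1(C)[C:7](N)(N)[OH:8]`. Sorted by what happens to the bonds, this step stands with steps that start from one molecule, from a public data set, recomputed alike, in which likewise a carbon-carbon bond forms, a carbon-oxygen bond forms, a carbon-oxygen bond breaks and a carbon-carbon double bond becomes a single bond. The class takes in which changing bonds share an atom and leaves out all else in a structure; in size the members go up to 10 non-hydrogen atoms. The reactant is an open chain in which a single methylene group links C6 to C1, so these two atoms stand one carbon apart, and O8 stands on the far side of C6 from C7. Four bonds change among the labelled atoms. C6-C1 forms across the methylene link. C6-O8 breaks, and C7-O8 forms, with the hydrogen of the hydroxyl group staying on O8. C7-C1 drops to a single bond. At the saddle point, C6, C1, C7 and O8 form a ring of four atoms. The product contains a new three-membered carbon ring made up of C6, C1 and the methylene carbon between them: C6 now bears an exocyclic methylene group, C1 bears the methyl group and C7, and C7 bears two amino groups and the hydroxyl group. Electronic energies in the gas phase, barriers from the minimum at the reactant end of the path; both levels on geometries from B3LYP-D3(BJ)/def2-SVP. This step's barrier reads 75.0 kcal/mol at B3LYP-D3(BJ)/def2-SVP and 73.8 kcal/mol at ωB97M-V/def2-TZVP, a move by -1.2 kcal/mol. That move has a median of +0.1 kcal/mol in its class (125 steps computed alike) and runs from -1.9 kcal/mol to +3.1 kcal/mol in eight of ten: this step lies inside that span. A small median move, +0.1 kcal/mol: the allowance is what to mind; for a next step computed alike expect the barrier at ωB97M-V/def2-TZVP within 3.0 kcal/mol of its barrier at B3LYP-D3(BJ)/def2-SVP plus the class's median: it held in eight of ten or more of these steps. Two distances for this step: 1.2 kcal/mol between its barriers at B3LYP-D3(BJ)/def2-SVP and at ωB97M-V/def2-TZVP as they stand, 1.3 kcal/mol once the median is added (75.1 kcal/mol): the latter is within the allowance; here the barrier at B3LYP-D3(BJ)/def2-SVP taken as it is lies nearer than the sum. This step is itself among the 125 steps counted.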